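Let us begin with what the forecaster could see: the drawn structures and the bonds that change. It could see no energy and no length from the calculation. We put the reaction on the board: `c1c(cccc1)C1C[C@@H](N(N=1)C(C)=O)c1c[c:2]([Cl:6])c2oc(nc2c1)N.c1ccc[c:5]([O-:7])c1>>c1cccc[c:5]1[O:7][c:2]1c2c(cc([C@H]3CC(=NN3C(C)=O)c3ccccc3)c1)nc(N)o2.[Cl-:6]`. The step is an attack by an anionic nucleophile at a halogen-bearing aromatic carbon.

Let us read the drawing slowly. In the substrate, Cl6 is bonded to C2, a carbon of a six-membered ring. That ring is fused to a five-membered ring holding oxygen and nitrogen. In the phenoxide, O7 bears the negative charge and is bonded to C5. C2-O7 forms and C2-Cl6 breaks, and chloride appears as the second product.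

Now the forecaster's reasoning, told briefly. The forecaster reasoned that the added negative charge should fall on the ring positions ortho and para to C2. The forecaster judged that none of these positions carried a true acceptor. The forecaster thought the nitrogen of the fused ring could help only inductively. The forecaster concluded that the ring was only slightly better than a plain chlorobenzene. Phenoxide should be a delocalised and rather weak nucleophile, and chloride should be only a moderate leaving group. All of this should weigh on the barrier.

For the geometry, a ring poor at carrying the added charge should call for an oxygen well bonded at the transition state. That carbon-oxygen bond should stay clearly longer than in a finished aryl ether. The carbon-chlorine bond should be stretched well beyond its length in the reactant.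

We turn to the calculation. Both geometries and energies were computed with OrbMol v2 (a neural network potential). Values are gas-phase electronic energy, measured from the complex of both partners.

How high is the climb? The calculation gives a 22.3 kcal/mol barrier. The blind forecast of 30.0 kcal/mol for the barrier came out 7.7 kcal/mol too high. For the step as a whole, we write down a -23.5 kcal/mol reaction energy from one end of the path to the other, with the products together as one complex. A single arrangement and conformer of the partners was followed, and a lower one may exist.

Next come the bonds themselves. Wiberg bond orders and charges were computed with GFN2-xTB. The board now gets C2-O7 with a bond order of 0.49 at the saddle, beside C2-Cl6 with a bond order of 0.86. On the phenoxide side we add C5-O7 with a bond order of 1.18.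

What about the lengths? For the new bond, the computed structure shows C2-O7 measuring 1.76 Å at the saddle point. The forecast of 1.80 Å for C2-O7 ended up 0.04 Å too long. For comparison, we note C2-O7 measuring 1.38 Å at the end of the path.

That leaves the bond to chlorine. We write C2-Cl6 at 1.73 Å at the path's reactant end, and next to it C2-Cl6 at 1.81 Å at the saddle. The guess of 2.15 Å for C2-Cl6 was 0.34 Å too long. The potential was built to copy ωB97M-V with def2-TZVPD. The energy of the saddle point was lowered by three tenths of a kcal/mol, a correction fitted to DFT on related steps.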